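The step as drawn is `NC(=O)/[CH:3]=[CH:7]/[CH:5]=[CH:4]/COC[CH:8]=[CH2:2]>>NC(=O)[C@H:3]1[CH2:2][C@H:8]2COC[C@H:4]2[CH:5]=[CH:7]1`, and what I look at before anything else is what hangs on the reacting atoms. The four-carbon conjugated chain runs C3, C7, C5, C4. C3 carries the primary amide group. C4 carries a methylene, then an oxygen, then a second methylene, and that short chain ties it to C8. C8 bears the alkene whose open methylene end is C2. Two bonds form, C4-C8 and C3-C2. The product `NC(=O)[C@@H]1C=C[C@@H]2COC[C@@H]2C1` has a six-membered carbon ring fused to a five-membered ring that holds the oxygen. As drawn, from left to right, this step is an intramolecular Diels-Alder reaction. In the calculation the saddle point has a cis ring fusion.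

Before any numbers, the forecaster reasoned that the amide should leave the diene short of electrons, and that the plain terminal alkene should offer no strong donor-acceptor pairing. The forecaster thought the tether should help by sparing the entropic cost and by keeping the alkene near the diene. A barrier above that of a well-matched cycloaddition was therefore expected. The forecaster reasoned that the reaction energy would be that of two sigma bonds made from two pi bonds, trimmed by the lost amide conjugation and by the new five-membered ring.

So how high is the climb? The answer depends on what one agrees to call the barrier. For what comes next, unless the sentence names something else, read every energy as electronic energy at ωB97M-V/def2-TZVP on geometries from B3LYP-D3(BJ)/def2-SVP in the gas phase and every barrier as measured from the reactant at its lowest located minimum. The saddle point stands at a 25.5 kcal/mol barrier in electronic energy above the reactant at its lowest located minimum at ωB97M-V/def2-TZVP//B3LYP-D3(BJ)/def2-SVP in the gas phase. The blind forecast of 27.0 kcal/mol for the barrier in electronic energy above the reactant at its lowest located minimum at ωB97M-V/def2-TZVP//B3LYP-D3(BJ)/def2-SVP in the gas phase came out 1.5 kcal/mol too high, which counts as a hit.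

Now go through the other kinds of energy at the same saddle point. Zero-point energy comes in with a 26.6 kcal/mol barrier in electronic energy with zero-point energy above the reactant at its lowest located minimum at ωB97M-V/def2-TZVP//B3LYP-D3(BJ)/def2-SVP in the gas phase. Enthalpy comes to a 25.2 kcal/mol barrier in enthalpy above the reactant at its lowest located minimum at ωB97M-V/def2-TZVP//B3LYP-D3(BJ)/def2-SVP in the gas phase. Free energy on the molar standard state then enters as a 29.8 kcal/mol barrier in free energy (harmonic, 1 M) above the reactant at its lowest located minimum at ωB97M-V/def2-TZVP//B3LYP-D3(BJ)/def2-SVP in the gas phase. The treatment of low modes after Grimme gives each vibration an entropy between that of a harmonic oscillator and that of a free rotor, nearer the rotor the softer the vibration, and it leaves zero-point energy and enthalpy harmonic. Treated that way, the step shows a 28.8 kcal/mol barrier in free energy (low modes after Grimme, 1 M) above the reactant at its lowest located minimum at ωB97M-V/def2-TZVP//B3LYP-D3(BJ)/def2-SVP in the gas phase.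

Next, keep the structures and swap the method. On the geometries optimised at B3LYP-D3(BJ)/def2-SVP, the saddle point's and those of the minima on both sides, the barrier in electronic energy above the reactant at its lowest located minimum in the gas phase comes to 21.0 kcal/mol at B3LYP-D3(BJ)/def2-SVP, 25.8 kcal/mol at ωB97X-D/6-311+G(d,p), 26.8 kcal/mol at ωB97X-D/def2-TZVP and 25.5 kcal/mol at ωB97M-V/def2-TZVP.

Solvent comes last in this list. The barrier, counted from the reactant at its lowest located minimum, moves by 0.4 kcal/mol on the way from the gas phase into the SMD (solvation model based on density) continuum model of toluene, at B3LYP-D3(BJ)/def2-SVP, in electronic energy: the two values count as about the same.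

The path ends with a reaction energy that comes to -40.2 kcal/mol in electronic energy between the minima at the two ends of the path at ωB97M-V/def2-TZVP//B3LYP-D3(BJ)/def2-SVP in the gas phase. The step also carries a reaction energy that comes to -37.2 kcal/mol in electronic energy between the reactant and the product, each at its lowest located minimum at ωB97M-V/def2-TZVP//B3LYP-D3(BJ)/def2-SVP in the gas phase. The blind forecast of -34.0 kcal/mol for the reaction energy in electronic energy between the reactant and the product, each at its lowest located minimum at ωB97M-V/def2-TZVP//B3LYP-D3(BJ)/def2-SVP in the gas phase came out 3.2 kcal/mol too high.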